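`Brc1ccc(-c2cn[c:9]([N:5]=[N+:3]=[N-:1])[n:4]c2)cc1`

Start with C9 as drawn. It is a ring carbon of a pyrimidine, it carries the azide group through N5, and both of its ring neighbours are nitrogens: N4 and one that bears no label. What sits on N4? Nothing beyond the ring: its two neighbours are C9 and a ring carbon that bears hydrogen. Across the ring from C9, a ring carbon carries a para-bromophenyl group, and no bond of that group changes in this step. The step as drawn is `Brc1ccc(-c2cn[c:9]([N:5]=[N+:3]=[N-:1])[n:4]c2)cc1>>Brc1ccc(-c2cn[c:9]3[n:5][n:3][n:1][n:4]3c2)cc1`. As drawn, from left to right, this step is an azide-tetrazole ring closure.

What does the reactant hold at its reacting end? A chain of three nitrogens on C9: N5 is bonded to C9, N3 stands in the middle with a formal positive charge, and N1 ends the chain with a formal negative charge. Both links of the chain are drawn as double bonds. Which atoms have to meet? N1 and N4. N4-N1 is the one new bond that forms, and no bond breaks as drawn. C9-N5, a single bond in the azide group as drawn, gains double-bond character. N3 and N1 stay joined to each other.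

What is new in the product, `Brc1ccc(-c2cn[c:9]3[n:5][n:3][n:1][n:4]3c2)cc1`? It has a five-membered ring of four nitrogens and one carbon, fused to the six-membered ring, and the two formal charges of the azide group are gone. C9 and N4 belong to both rings, and N4 now bears N1 as its third neighbour.

Both barriers are electronic energies in the gas phase, counted from the reactant at its lowest located minimum, on geometries from B3LYP-D3(BJ)/def2-SVP. The barrier of this step: 25.6 kcal/mol at B3LYP/def2-SVP; 25.0 kcal/mol at B3LYP-D3(BJ)/def2-SVP; the move, -0.6 kcal/mol. Over 355 steps of the class, computed alike, that change has a median of -0.6 kcal/mol; its middle eight tenths run from -1.0 kcal/mol to -0.5 kcal/mol: this step lies inside that span. For a next step of this class computed alike: add the class's median to the barrier at B3LYP/def2-SVP and allow for 0.4 kcal/mol: so near the sum came to the barrier at B3LYP-D3(BJ)/def2-SVP in eight of ten or more of these steps. For this step too the sum came within the allowance: 25.0 kcal/mol, 0.0 kcal/mol from its barrier at B3LYP-D3(BJ)/def2-SVP.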